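Only the drawing is beyond dispute: `COC(OC)/C(C)=[C:9]1\[CH2:3][C:6](=O)[O:4]1>>COC(OC)C(C)=[C:9]=[O:4].O=[C:6]=[CH2:3]`. The reactant holds a four-membered ring. Its ring atoms are C3, C6, O4 and C9. C3 is a methylene carbon with two hydrogens. C6 sits next to it and carries the carbonyl oxygen outside the ring. O4 links C6 to C9. C9 carries the double bond out of the ring, to a carbon that bears a methyl group and a carbon with two methoxy groups. On the right of the arrow, C9 keeps that double bond and is doubly bonded to O4 as well, while C6 keeps its carbonyl oxygen and is doubly bonded to C3.

The step drawn here, read from left to right, is a [2+2] cycloreversion of a 4-alkylidene beta-lactone to two ketenes.

As drawn, two bonds break: C3-C9 and C6-O4. O4-C9 rises to a double bond, and C3-C6 rises to a double bond. The drawing names these bonds and leaves the path open. Numbers have to come from the calculation, and a sceptic wants their terms stated. The bookkeeping is this: the level is B3LYP-D3(BJ)/def2-SVP in the gas phase and the energies are given in electronic energy, unless something else is named; a barrier is counted from the minimum at the reactant end of the path. Likewise, the bond orders are of Wiberg's kind, in the IAO basis and the charges are IAO charges.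

What does the calculation make of the ring bonds C3-C9 and C6-O4? 3% into the stretch of the path in which the bonds change, the electronic energy at B3LYP-D3(BJ)/def2-SVP in the gas phase stands at 19.7 kcal/mol above the minimum at the reactant end of the path; C3-C9 is 1.51 Å long (bond order 0.98), C6-O4 is 1.44 Å long (0.91).

How high is the pass that C3-C9 and C6-O4 have to cross? The climb comes out as a barrier in electronic energy above the minimum at the reactant end of the path at B3LYP-D3(BJ)/def2-SVP in the gas phase that comes to 45.0 kcal/mol. Beside it stands a barrier in electronic energy above the minimum at the reactant end of the path at ωB97M-V/def2-TZVP//B3LYP-D3(BJ)/def2-SVP in the gas phase that comes to 47.2 kcal/mol.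

Where along the stretch does that top sit? The transition state lies at 51% of the stretch of the path in which the bonds change.

A place on the path is one measure; what do the bond orders of C3-C9 and C6-O4 say? The two breaking bonds have made 54% of their change in bond order at the transition state, on average: by that measure (under 40% early, over 60% late) it is central; where it lies on the way, in per cent of the stretch, is another measure.

Which of the two, C3-C9 or C6-O4, has moved further at that saddle point? At the transition state, C3-C9 is less advanced than C6-O4.

Do the two bonds break together along the whole path, or one after the other? Along the path C3-C9 lags behind C6-O4.

At which points of the stretch does each bond reach the middle of its change? C6-O4 is half changed at 29% of the stretch of the path in which the bonds change, and C3-C9 is half changed at 68% of that stretch.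

The path has a single stage.

What is left of C3-C9 and C6-O4 on the other side of the saddle point? 98% into the stretch of the path in which the bonds change, the electronic energy at B3LYP-D3(BJ)/def2-SVP in the gas phase stands at 34.1 kcal/mol above the minimum at the reactant end of the path; C3-C9 is 2.50 Å long (bond order 0.09), C6-O4 is 2.91 Å long (0.02).

At 98% of that stretch the path is not yet at its end: the energy there lies 11.6 kcal/mol above the minimum at the product end of the path. The calculation gives a reaction energy of 22.5 kcal/mol in electronic energy between the minima at the two ends of the path at B3LYP-D3(BJ)/def2-SVP in the gas phase.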